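`CN(C)C(=O)c1cc[c:9](-[c:8]2[n:3][o:5][c:6](=O)[o:1]2)cn1`

Which bonds have to be made and broken among C9, C8, N3, O5, C6 and O1 in this step: `CN(C)C(=O)c1cc[c:9](-[c:8]2[n:3][o:5][c:6](=O)[o:1]2)cn1>>CN(C)C(=O)c1cc[c:9]([N:3]=[C:8]=[O:1])cn1.O=[C:6]=[O:5]`? The step drawn here, read from left to right, is a loss of carbon dioxide from a dioxazolone to an isocyanate (the Lossen type).

Start with what you have on the left. You see one molecule, a pyridine ring with two substituents: a dimethylamide group and a five-membered dioxazolone ring. Where do those two groups stand? The dimethylamide group sits on the ring carbon next to the ring nitrogen, and C9, the carbon that carries the dioxazolone, stands para to it. Now walk round the dioxazolone once: it runs from C8, the atom bonded to C9, through N3, O5, C6 and O1 back to C8. C6 also carries a carbonyl oxygen outside the ring, an atom with no label, and N3 bears no substituent.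

What do you find on the right? You find two molecules: the pyridine with an isocyanate group on C9, and carbon dioxide. In the isocyanate the chain runs C9, N3, C8, O1. Carbon dioxide consists of C6 with O5 and that carbonyl oxygen.

Which bonds are new, and which are gone? C9-N3 forms, as C9 leaves C8 and passes to N3. C9-C8, N3-O5 and C6-O1 break. C8-O1 rises to a double bond, and O5-C6 rises to a double bond.

By reaction energy is meant the difference between the separate, relaxed molecules of the two sides; the geometries come from B3LYP-D3(BJ)/def2-SVP and stay the same at both levels; electronic energies in the gas phase are used throughout. For this step the calculation gives a reaction energy of -42.4 kcal/mol at B3LYP-D3(BJ)/def2-SVP and of -39.0 kcal/mol at ωB97M-V/def2-TZVP: the reaction energy shifts by +3.4 kcal/mol. Among the 256 steps counted for this class, shifts run from +2.8 kcal/mol to +3.5 kcal/mol in eight cases of ten, with a median of +3.1 kcal/mol; this step, one of those counted, lies inside that span. For a further step of this class, add 3.1 kcal/mol to the value at B3LYP-D3(BJ)/def2-SVP, and the result estimates its reaction energy at ωB97M-V/def2-TZVP, with a margin of 0.4 kcal/mol, as far as that span reaches from the median; such a margin covers the move from one level to the other and says nothing of the error left at the second. For this step the rule yields -42.4 kcal/mol plus 3.1 kcal/mol, that is -39.3 kcal/mol; the calculation at ωB97M-V/def2-TZVP has -39.0 kcal/mol; 0.3 kcal/mol apart, inside the margin.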